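`CCC/[C:8](C)=[S+:7]/[O-:9].N#CC[C:3]#[CH:5]`

The ring in which the bonds change has five atoms, C8, S7, O9, C5 and C3, and the reaction as drawn is `CCC/[C:8](C)=[S+:7]/[O-:9].N#CC[C:3]#[CH:5]>>CCC[C@:8]1(C)[S:7][O:9][CH:5]=[C:3]1CC#N`. The step drawn here, read from left to right, is a 1,3-dipolar cycloaddition of a sulfine (a thiocarbonyl oxide) to an alkyne. This sulfine has two forms, and this step starts from the one with the larger group on carbon across from the oxygen; its barrier and reaction energy count from that form alone. Here partner A is `CCC/[C:8](C)=[S+:7]/[O-:9]`, which bears S7, C8 and O9, and partner B is `[CH:5]#[C:3]CC#N`, which bears C3 and C5.

In partner A, C8 carries a methyl group and a propyl group and is doubly bonded to S7. S7 bears a formal positive charge, and O9, bonded to S7, bears a formal negative charge. In partner B, C3 and C5 are the two carbons of the triple bond: C5 carries the hydrogen, and C3 carries a methylene group that bears the cyano group. Two bonds form, C8-C3 and O9-C5. C8-S7 drops to a single bond, and C3-C5 drops to a double bond. In the product, C8 is a ring carbon bonded to S7 and C3, and the double bond of the ring joins C3 and C5.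

How far apart are the reacting ends at the saddle point, and how far has each new bond come? The optimised structure has C8-C3 at 2.34 Å and O9-C5 at 2.03 Å at the transition state. For comparison, the path ends with C8-C3 measuring 1.53 Å at the product end of the path and O9-C5 measuring 1.35 Å. By bond order is meant the Wiberg bond order in the IAO basis, by charge the IAO charge, at B3LYP-D3(BJ)/def2-SVP. The forming ring shows a C8-C3 bond order of 0.30 at the transition state and an O9-C5 bond order of 0.36. Alongside them stand a C8-S7 bond order of 1.31, a C3-C5 bond order of 2.47 and an S7-O9 bond order of 1.12. The two forming bonds have made 31% of their change in bond order on average, and at the transition state, O9-C5 and C8-C3 are about equally far along. The saddle point is early, and along the path the bonds change in one stage.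

Which partner gives electrons? Among the frontier orbitals, the gap from the HOMO of partner A to the LUMO of partner B at B3LYP-D3(BJ)/def2-SVP, 6.4 eV, and the gap from the HOMO of partner B to the LUMO of partner A at B3LYP-D3(BJ)/def2-SVP, 6.4 eV, are about the same. In the calculation, partner A has given up 0.03 e of charge at the transition state, and partner B has taken up 0.03 e of charge at the transition state.

How high is the barrier? For the energies, unless the sentence names something else, read every energy as free energy (low modes after Grimme, 1 atm) at ωB97M-V/def2-TZVP on geometries from B3LYP-D3(BJ)/def2-SVP in the gas phase and every barrier as measured from the separated molecules. The calculation gives a barrier of 39.5 kcal/mol at ωB97M-V/def2-TZVP//B3LYP-D3(BJ)/def2-SVP in the gas phase, in free energy (low modes after Grimme, 1 atm), above the separated molecules.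

What does it cost to bend each partner into shape? Here the electronic distortion energy of partner B at B3LYP-D3(BJ)/def2-SVP in the gas phase, 12.9 kcal/mol, is smaller than that of partner A, 16.1 kcal/mol. The balance of the climb is this: the 16.1 kcal/mol of electronic energy to distort partner A, the 12.9 kcal/mol of electronic energy to distort partner B and the electronic interaction energy of -14.6 kcal/mol between them add up to the barrier of 14.4 kcal/mol in electronic energy above the separated molecules at B3LYP-D3(BJ)/def2-SVP in the gas phase.

Where does the step end? The path closes with a -31.2 kcal/mol reaction energy at ωB97M-V/def2-TZVP//B3LYP-D3(BJ)/def2-SVP in the gas phase, in free energy (low modes after Grimme, 1 atm), between the separate, relaxed molecules of the two sides.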